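The forecaster saw the structures, the bonds that change, the level and the medium; it saw no number of the calculation. The step as drawn is `Clc1cccc(-[n:8]2[n:4][cH:9][n:6][n:3]2)c1>>Clc1cccc([N-:8][N+:4]#[CH:9])c1.[N:6]#[N:3]`. The step drawn here, read from left to right, is a loss of dinitrogen from a 2-substituted tetrazole to a nitrile imine. The five-membered ring runs N8, N4, C9, N6, N3 and closes back on N8. N8 carries the chlorinated aryl ring, and C9 bears the one hydrogen of the tetrazole. Two ring bonds break, C9-N6 and N8-N3, and no bond forms in the drawing. Atoms N3 and N6 leave as dinitrogen, joined by a triple bond. N8, N4 and C9 stay on the aryl ring as a chain of three atoms, drawn with a triple bond between N4 and C9, a positive charge on N4 and a negative charge on N8.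

The forecaster reasoned that the two ring bonds would have to stretch before the dipole and dinitrogen could be recognised. It reasoned that a delocalised ring would be traded for a dipole of high energy, so the products should lie uphill of the reactant in electronic energy. The forecaster concluded that such a ring-opening process would place the transition state late. The barrier should then combine that energy difference with an intrinsic penalty. The remote chloro group should lower it slightly, and the hydrogen on C9 should offer no stabilisation. At the transition state both breaking bonds should be stretched beyond single-bond length. The forecaster expected C9-N6 to be somewhat longer than N8-N3, because the carbon end should lose its partner first as the triple bond to N4 builds, while N8 should hold on to N3 a little longer.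

The energies come next. For all that follows, energies are given in electronic energy at ωB97M-V/def2-TZVP//B3LYP-D3(BJ)/def2-SVP in the gas phase and a barrier is counted from the minimum at the reactant end of the path, unless something else is named. The step as a whole comes with a reaction energy that comes to 19.6 kcal/mol in electronic energy between the minima at the two ends of the path at ωB97M-V/def2-TZVP//B3LYP-D3(BJ)/def2-SVP in the gas phase. Between the two ends the path crosses a saddle point with a single imaginary frequency of 477i cm-1. The climb to that point is a barrier that comes to 47.4 kcal/mol in electronic energy above the minimum at the reactant end of the path at ωB97M-V/def2-TZVP//B3LYP-D3(BJ)/def2-SVP in the gas phase. The blind forecast of 40.0 kcal/mol for the barrier in electronic energy above the minimum at the reactant end of the path at ωB97M-V/def2-TZVP//B3LYP-D3(BJ)/def2-SVP in the gas phase came out 7.4 kcal/mol too low.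

The geometry of the ring comes after the energies. The computed reactant has C9-N6 measuring 1.36 Å at the reactant end of the path, with N8-N3 measuring 1.33 Å. The optimised saddle point has C9-N6 measuring 1.77 Å at the transition state. The forecast of 2.10 Å for C9-N6 came out 0.33 Å too long. The other breaking bond appears with N8-N3 measuring 2.29 Å. The forecast of 1.95 Å for N8-N3 came out 0.34 Å too short. The motion across the saddle point can be read from its mode: of the stretching of the two breaking bonds in the imaginary mode, C9-N6 makes up 94%.

Lengths alone leave the electrons out of the account, and two further quantities describe them. Here the charges are IAO charges and the bond orders are of Wiberg's kind, in the IAO basis, at B3LYP-D3(BJ)/def2-SVP. The substituted nitrogen appears in the calculation as N8 with a charge of 0.15 e at the reactant end of the path, and then as N8 with a charge of -0.18 e at the transition state. One of the atoms bound for dinitrogen appears as N6 with a charge of -0.19 e at the reactant end of the path, and then as N6 with a charge of -0.02 e at the transition state. Its partner appears as N3 with a charge of -0.10 e at the reactant end of the path, and then as N3 with a charge of -0.02 e at the transition state.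

The bond orders describe the same structure bond by bond. For the two bonds that break, the calculation assigns a bond order of 0.54 for C9-N6, beside a bond order of 0.26 for N8-N3. Two of the bonds that remain in the fragments carry a bond order of 1.89 for C9-N4 and a bond order of 2.57 for N3-N6. C9-N6 has covered 60% of the way to its product bond order. In the same terms, N8-N3 has covered 80% of the way to its product bond order. On average the two breaking bonds stand at 70% of their change in bond order. Along the path N8-N3 changes before C9-N6. The path runs in two stages through a single transition state, with no minimum between them. The blind forecast that the transition state would be late holds: this is a late transition state.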